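The reactant `CCCC(CCC)[S@@H+:2][SiH2-:3]` has sulfur S2 at its centre, and three things sit on it: a secondary alkyl carbon carrying two propyl chains, the hydrogen H2, and the silicon Si3. Si3 carries two hydrogens of its own and is bonded to nothing besides S2. The formal charges stand on these two neighbours, plus on S2 and minus on Si3. The step as drawn runs `CCCC(CCC)[S@@H+:2][SiH2-:3]>>CCCC(CCC)[S:2][SiH3:3]`. As drawn, from left to right, this step is a shift of a hydrogen from sulfur to silicon in the Lewis adduct of a silylene with a single thiol molecule, the second half of the insertion into the S-H bond, computed in the gas phase. Only H2 changes partner: the S2-H2 bond breaks and the Si3-H2 bond forms. The product `CCCC(CCC)[S:2][SiH3:3]` is neutral, with three hydrogens on Si3, and S2 now bears just the alkyl carbon and Si3. Electronic energies in the gas phase, barriers from the reactant at its lowest located minimum; both levels on geometries from B3LYP-D3(BJ)/def2-SVP. This step's barrier reads 15.7 kcal/mol at B3LYP-D3(BJ)/def2-SVP and 19.2 kcal/mol at ωB97M-V/def2-TZVP, a move by +3.5 kcal/mol. The median move among 141 steps of its class computed alike is +3.7 kcal/mol; eight of ten moves range from +2.9 kcal/mol to +4.8 kcal/mol: this step lies inside that span. Take the barrier at B3LYP-D3(BJ)/def2-SVP of a next step computed alike and add the median of its class; the barrier at ωB97M-V/def2-TZVP should lie within 1.1 kcal/mol of that: in the class itself that held for eight of ten or more of the steps. Taken as it is, this step's barrier at B3LYP-D3(BJ)/def2-SVP misses the one at ωB97M-V/def2-TZVP by 3.5 kcal/mol; the median puts the sum at 19.4 kcal/mol, a distance of 0.2 kcal/mol: within the allowance. This step is itself among the 141 steps counted.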